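`CC(=O)OC[c:6]1[n:7][n:4](C)[c:8](=O)[o:9]1`

The bonds at stake are C6-O9, N4-C8, C6-N7, C8-O9 and N7-N4, in the reaction as drawn: `CC(=O)OC[c:6]1[n:7][n:4](C)[c:8](=O)[o:9]1>>CC(=O)OC[C:6]#[N+:7][N-:4]C.O=[C:8]=[O:9]`. The step drawn here, read from left to right, is a loss of carbon dioxide from a 1,3,4-oxadiazol-2(3H)-one to a nitrile imine.

What does the starting molecule look like? It is `CC(=O)OC[c:6]1[n:7][n:4](C)[c:8](=O)[o:9]1`, with one five-membered ring that runs through C6, N7, N4, C8 and O9, and O9 closes back onto C6. The ring has a double bond between C6 and N7. C6 carries a methylene group, and that methylene bears the oxygen of an acetate ester. N4 carries a methyl group. C8 stands between N4 and O9 and carries a carbonyl oxygen outside the ring.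

Which bonds are lost, and what comes apart? C6-O9 breaks and N4-C8 breaks. These are two bonds of the same ring, and no new bond forms between atoms that were apart. The ring opens at both places and gives two fragments. One has C8, O9 and the carbonyl oxygen. The other has C6, N7 and N4, with the ester side chain and the methyl group still in place.

What is new in each fragment? C8-O9 rises to a double bond, and `O=C=O` is carbon dioxide. The other product, `C[N-:4][N+:7]#[C:6]COC(C)=O`, is an open chain with a triple bond between C6 and N7, a positive formal charge on N7 and a negative formal charge on N4. A single line joins N7 and N4 on both sides of the arrow.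

Gas phase, electronic energies, barriers from the reactant at its lowest located minimum; the geometries come from B3LYP-D3(BJ)/def2-SVP. The barrier of this step: 55.1 kcal/mol at B3LYP-D3(BJ)/def2-SVP; 60.3 kcal/mol at ωB97M-V/def2-TZVP; the move, +5.2 kcal/mol. Eight of ten of the 83 steps of its class computed alike show a move between +5.0 kcal/mol and +6.7 kcal/mol, with a median of +5.6 kcal/mol: this step lies inside that span. Add the class's median to a barrier at B3LYP-D3(BJ)/def2-SVP: in eight of ten or more of these steps the sum lay within 1.1 kcal/mol of the barrier at ωB97M-V/def2-TZVP; on a next step of the class allow for as much. On this step itself 55.1 kcal/mol with the median added gives 60.7 kcal/mol, 0.4 kcal/mol from the 60.3 kcal/mol at ωB97M-V/def2-TZVP: within that allowance; taken as it is, the barrier at B3LYP-D3(BJ)/def2-SVP misses that at ωB97M-V/def2-TZVP by 5.2 kcal/mol; this step is itself among the 83 steps counted.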